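The question is what stands on each side of this step and which bonds differ between the two, atom by atom: `Clc1cccc([C:1]2=[CH:7][CH2:2][S:6][CH:4]=[CH:8]2)c1>>Clc1cccc(/[C:1]([CH:7]=[CH2:2])=[CH:8]/[CH:4]=[S:6])c1`. On the left, a meta-chlorophenyl group sits on C1, a carbon of the double bond C7-C1, and C7 is bonded to the methylene carbon C2, which carries two hydrogens and is bonded to S6. The step drawn here, read from left to right, is a six-electron ring opening of a 2H-thiopyran, in which the bond from sulfur to the saturated ring carbon breaks, to an open-chain thiocarbonyl compound with a cis middle double bond. The reactant `Clc1cccc([C:1]2=[CH:7][CH2:2][S:6][CH:4]=[CH:8]2)c1` holds a six-membered ring of five carbons and one sulfur. Its sulfur is a thioether sulfur with two single bonds to carbon, S6-C2 and S6-C4. Each of C7, C8 and C4 carries one hydrogen. The product `[CH2:2]=[CH:7]/[C:1](=[CH:8]\[CH:4]=[S:6])c1cccc(Cl)c1` is an open chain with two reacting ends: the methylene carbon C2 and the thiocarbonyl sulfur S6, now bonded to C4 alone. One bond is gone on the product side, S6-C2, and no bond links two atoms that were unbonded on the left. S6-C4 rises to a double bond. C2-C7 rises to a double bond, and C1-C8 rises to a double bond. C7-C1 drops to a single bond, and C8-C4 drops to a single bond. In the product, C2 and C7 make up a vinyl group on C1, and the meta-chlorophenyl group sits on the double bond C1-C8. A reaction energy here is the product side's energy less the reactant side's, taken between the reactant and the product, each at its lowest located minimum; a single level serves throughout, B3LYP-D3(BJ)/def2-SVP in the gas phase, for geometries and harmonic frequencies too; in this class one molecule becomes another. For this step the calculation gives a reaction energy of 14.6 kcal/mol in electronic energy and of 13.6 kcal/mol with zero-point energy: its correction is -1.0 kcal/mol. The correction is a change in zero-point energy, the energy that every vibration keeps even at absolute zero: as many molecules leave as entered, and what changes is how stiff the vibrations are. Leaving the class aside and counting all 14,077 computed steps in which one molecule becomes another, none larger than 26 non-hydrogen atoms, around a median of 0.0 kcal/mol, four in five of the corrections lie from -0.9 kcal/mol to +1.8 kcal/mol; where no class is known, nothing is added to the electronic reaction energy; keep a margin of 1.8 kcal/mol. Narrowed to this class (290 counted steps) the median correction is -1.0 kcal/mol and four in five fall between -1.2 kcal/mol and -0.8 kcal/mol; the step told here stands inside that range. The class's rule gives a further step's reaction energy with zero-point energy as its electronic reaction energy less 1.0 kcal/mol, give or take 0.2 kcal/mol (how far that range reaches from its median); both margins are on the correction between the two kinds of energy, neither on the level's own error. Worked on this step, the rule by the count of molecules keeps 14.6 kcal/mol; computed: 13.6 kcal/mol; 1.0 kcal/mol apart, inside the count's margin of 1.8 kcal/mol. The class's rule on this step: 14.6 kcal/mol less 1.0 kcal/mol gives 13.6 kcal/mol, which is the computed value to the tenth; here the class's rule comes nearer.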